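`N[CH2:7][CH2:6][CH:4]=[C:5]=[NH:3]`

Two bonds have to break, C7-H7 and C6-C4, and one new bond, N3-H7, forms. That much can be read straight off the labelled reaction, `N[CH2:7][CH2:6][CH:4]=[C:5]=[NH:3]>>N[CH:7]=[CH2:6].[NH2:3][C:5]#[CH:4]`.

What happens to the rest of the chain? In the reactant `[NH:3]=[C:5]=[CH:4][CH2:6][CH2:7]N` the atom C7 carries the amino group and H7, C6 is the methylene carbon beside it, and C4, C5 and N3 make up the cumulated end. Once H7 has left C7 and C6 has let go of C4, C7-C6 rises to a double bond. On the other fragment C5-C4 is drawn as a triple bond in the product, and N3-C5 drops to a single bond. The molecule thus falls apart into `C=CN` and `C#CN`.

How are the reacting atoms arranged at the saddle point? H7 has to reach N3 while it is still held by C7, and the atoms H7, C7, C6, C4, C5 and N3 close a ring of six atoms there.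

On what footing do the energies stand? The saddle point and the minima on both sides were optimised at B3LYP-D3(BJ)/def2-SVP, and all other levels are single points on those structures; energies are given in electronic energy at B3LYP-D3(BJ)/def2-SVP in the gas phase, unless something else is named, and a barrier is counted from the minimum at the reactant end of the path.

How does the barrier of this step differ when the same structures are evaluated at another level? Take the level that has the same name apart from the dispersion term: going from B3LYP-D3(BJ)/def2-SVP to B3LYP/def2-SVP//B3LYP-D3(BJ)/def2-SVP, in electronic energy in the gas phase, moves the barrier, counted from the minimum at the reactant end of the path, by 0.5 kcal/mol, which counts as about the same.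

And at the level with another functional and another basis set? Here going from B3LYP-D3(BJ)/def2-SVP to M06-2X/def2-TZVP//B3LYP-D3(BJ)/def2-SVP, in electronic energy in the gas phase, raises the barrier, counted from the minimum at the reactant end of the path, by 6.7 kcal/mol.

How high, then, is the barrier itself at each of the three levels? According to the calculation, the barrier in electronic energy above the minimum at the reactant end of the path in the gas phase, always with the saddle point and the minima on both sides as optimised at B3LYP-D3(BJ)/def2-SVP, comes to 58.5 kcal/mol at B3LYP-D3(BJ)/def2-SVP, 58.9 kcal/mol at B3LYP/def2-SVP and 65.2 kcal/mol at M06-2X/def2-TZVP.

What does the fragmentation cost between the minima at the two ends of the path? At the geometry's own level the computation arrives at a reaction energy in electronic energy between the minima at the two ends of the path at B3LYP-D3(BJ)/def2-SVP in the gas phase that comes to 26.6 kcal/mol. The single points of the second level yield a reaction energy in electronic energy between the minima at the two ends of the path at B3LYP/def2-SVP//B3LYP-D3(BJ)/def2-SVP in the gas phase that comes to 25.9 kcal/mol. For the third level the result is a reaction energy in electronic energy between the minima at the two ends of the path at M06-2X/def2-TZVP//B3LYP-D3(BJ)/def2-SVP in the gas phase that comes to 25.8 kcal/mol.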